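`C=[C:1](C)[NH:7][C:9](C)=[O:3]`

Four atoms make up the ring in which the bonds change at the saddle point: C1, N7, C9 and O3. In the reactant `C=[C:1](C)[NH:7][C:9](C)=[O:3]`, the nitrogen N7 carries one hydrogen and joins two carbons. One is C1, the substituted carbon of an isopropenyl group. The other is C9, the carbonyl carbon of an acetyl group, which holds O3 by a double bond. In the product `[H]/[N:7]=[C:9](\C)[O:3][C:1](=C)C`, the isopropenyl group stands on oxygen. The whole step is `C=[C:1](C)[NH:7][C:9](C)=[O:3]>>[H]/[N:7]=[C:9](\C)[O:3][C:1](=C)C`.

Reading the two structures side by side gives the list of changes. C1-O3 forms. N7-C1 breaks. N7-C9 rises to a double bond, and C9-O3 drops to a single bond. The hydrogen stays on N7, and the terminal methylene carbon and both methyl groups keep their bonds. The step is thus a shift of the isopropenyl carbon from nitrogen to oxygen across C9.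

The saddle point and the minima on both sides of it were optimised at B3LYP-D3(BJ)/def2-SVP in the gas phase; every other level is applied as a single point on these same structures. Three questions are open. How high is the barrier of this shift? What does each of the other levels give for it? By how much does each of them differ from the level of the geometry?

As a convention, energies are given in electronic energy at B3LYP-D3(BJ)/def2-SVP in the gas phase, unless something else is named, and a barrier is counted from the minimum at the reactant end of the path. For the climb to the four-membered ring the geometry's own level yields a 66.7 kcal/mol barrier in electronic energy above the minimum at the reactant end of the path at B3LYP-D3(BJ)/def2-SVP in the gas phase. With the dispersion term left out of the single points, the result is a 66.6 kcal/mol barrier in electronic energy above the minimum at the reactant end of the path at B3LYP/def2-SVP//B3LYP-D3(BJ)/def2-SVP in the gas phase. The third level returns a 64.0 kcal/mol barrier in electronic energy above the minimum at the reactant end of the path at ωB97M-V/def2-TZVP//B3LYP-D3(BJ)/def2-SVP in the gas phase.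

The reaction energies are taken in the same order of levels. Between amide and imidate the calculation finds a 21.1 kcal/mol reaction energy in electronic energy between the minima at the two ends of the path at B3LYP-D3(BJ)/def2-SVP in the gas phase. Next stands a 20.8 kcal/mol reaction energy in electronic energy between the minima at the two ends of the path at B3LYP/def2-SVP//B3LYP-D3(BJ)/def2-SVP in the gas phase. The third entry is a 17.7 kcal/mol reaction energy in electronic energy between the minima at the two ends of the path at ωB97M-V/def2-TZVP//B3LYP-D3(BJ)/def2-SVP in the gas phase.

What remains are the shifts of the barrier against the geometry's own level. Going from B3LYP-D3(BJ)/def2-SVP to B3LYP/def2-SVP//B3LYP-D3(BJ)/def2-SVP, in electronic energy in the gas phase, moves the barrier, counted from the minimum at the reactant end of the path, by 0.1 kcal/mol, which counts as about the same. Going from B3LYP-D3(BJ)/def2-SVP to ωB97M-V/def2-TZVP//B3LYP-D3(BJ)/def2-SVP, in electronic energy in the gas phase, lowers the barrier, counted from the minimum at the reactant end of the path, by 2.7 kcal/mol.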